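Each partner in `C/[N+:4]([CH2-:3])=[CH:2]/C#N.C/[CH:7]=[CH:5]/C#N>>C[N:4]1[CH2:3][C@H:5](C#N)[C@@H:7](C)[C@H:2]1C#N` carries one cyano group and one methyl group, and where those groups stand is what I look at to start with. Take `C/[N+:4]([CH2-:3])=[CH:2]/C#N`. N4 holds the methyl group and the formal positive charge, and it has a carbon on either side. C3 is a plain methylene end with the formal negative charge and no substituent at all. C2 is double-bonded to N4 and carries one hydrogen and a cyano group. So the three-atom chain C2, N4, C3 has a cyano group at one end, nothing at the other, and a methyl group in the middle. Now `C/[CH:7]=[CH:5]/C#N`, where C7 and C5 share the double bond. C7 carries the methyl group, C5 carries the cyano group, and each of them keeps one hydrogen, with the two groups on opposite sides of the double bond as drawn.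

The labels say how the two ends meet: C2-C7 forms and C3-C5 forms, so the cyano-bearing end of the chain goes to the methyl-bearing alkene carbon, and the bare methylene end goes to the cyano-bearing one. C7-C5 drops to a single bond in the same step. The product `C[N:4]1[CH2:3][C@H:5](C#N)[C@@H:7](C)[C@H:2]1C#N` is a pyrrolidine, a saturated five-membered ring of one nitrogen and four carbons. Walking round it from N4, the ring runs to C3, C5, C7, C2 and back to N4. The two cyano groups stand on C5 and C2, with C7 and its methyl group between them, and N4 is now a neutral amine nitrogen with three single bonds. C2, C5 and C7 each carry one hydrogen and one substituent and are drawn as stereocentres. The transition state of this step has the endo shape. How high is it?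

Energies are electronic, at B3LYP-D3(BJ)/def2-SVP; the barrier is counted from the complex of the two partners; each number in a solvent rests on single points at the gas-phase geometries and is set against the gas phase; 0.5 kcal/mol or less counts as about the same. For this endo step the calculation gives a barrier of 7.7 kcal/mol in the gas phase. The conductor-like model lowers the barrier by 2.2 kcal/mol in acetonitrile and lowers it by 1.2 kcal/mol in toluene. SMD lowers the barrier by 2.0 kcal/mol in acetonitrile and lowers it by 0.5 kcal/mol in toluene: the second counts as about the same as in the gas phase. The two continuum models part most for toluene: SMD gives a barrier 0.7 kcal/mol higher than the conductor-like model. By charge is meant the IAO charge. The labelled atoms are C2, N4 and C3 of the chain and C5 and C7 of the alkene, and at them C2-C7 and C3-C5 form and C7-C5 drops to a single bond. At the transition state the labelled atoms bear 0.17 e less charge, signs aside, than at the reactant end of the path. In every 100 steps computed alike whose labelled atoms bear over 0.10 e less charge, signs aside, at the transition state, acetonitrile in the conductor-like model lowers the barrier in 31, raises it in 33 and leaves it about the same in 36: this step belongs to the 31 with the lower barrier; in SMD acetonitrile lowers this step's barrier.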